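What happens in the step `CC(C)(C)O[C:2](=[CH2:9])[CH-:1][N+:4]#[C:5]C>>CC(C)(C)O[C:2]1=[CH:1][N:4]=[C:5](C)[CH2:9]1`, and what can I say about its barrier?

Start with the bonds. The one bond that has to be made is C5-C9, and nothing in the drawing has to break outright. C1-C2 rises to a double bond, and C2-C9 drops to a single bond. The step drawn here, read from left to right, is a 1,5-electrocyclisation of a C-vinyl nitrile ylide.

Now take the reactant slowly, along its open chain: C9, C2, C1, N4, C5. C9 is a methylene end, joined to C2 by a double bond. C2 carries the tert-butoxy group through its oxygen and is joined to C1 by a single bond. C1 bears one hydrogen and the formal negative charge. N4 bears the formal positive charge, and the drawing places three bonds between N4 and C5. C5 carries a methyl group. The two formal charges sit on neighbouring atoms, C1 and N4, and the molecule as a whole is neutral. C5 and C9 are the two ends of this chain, so joining them closes a ring.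

The product is that ring: five-membered, made of four carbons and one nitrogen, with no formal charges left. C5 now bears the methyl group, the new bond to C9 and a double bond to N4. C9 stays a methylene, now a member of the ring between C2 and C5. C2 keeps the tert-butoxy group and has its double bond to C1, which keeps its hydrogen and is joined to N4 by a single bond.

Geometries from B3LYP-D3(BJ)/def2-SVP; on them electronic energies in the gas phase, barriers from the reactant at its lowest located minimum. -2.4 kcal/mol: by so much this step's barrier moves from B3LYP-D3(BJ)/def2-SVP, 14.5 kcal/mol, to ωB97M-V/def2-TZVP, 12.1 kcal/mol. Over 66 steps of the class, computed alike, that change has a median of -2.7 kcal/mol; its middle eight tenths run from -3.4 kcal/mol to -2.2 kcal/mol: this step lies inside that span. What to allow for on a next step of this class computed alike: 0.7 kcal/mol around the barrier at B3LYP-D3(BJ)/def2-SVP with the class's median added, as in eight of ten or more of these steps. This step's own sum, 11.8 kcal/mol, misses its barrier at ωB97M-V/def2-TZVP by 0.3 kcal/mol: within the allowance; with nothing added the two barriers lie 2.4 kcal/mol apart; this step is one of the 66 steps counted.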